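At the reactant end of the path stand the two partners, each with its bonds as drawn: the alcohol `CO` and the imine `C/N=C/CC(C)(C)C`. The reaction as drawn, with labels on the reacting atoms, is `[CH3:4][OH:6].CC(C)(C)C/[CH:5]=[N:1]/C>>[CH2:4]=[O:6].CC(C)(C)C[CH2:5][NH:1]C`. As drawn, from left to right, this step is an uncatalysed transfer of two hydrogens from an alcohol to an imine.

In the alcohol, the carbon C4 carries three hydrogens, one of them named H4, and is joined to the oxygen O6, which carries the hydrogen H6. In the imine, the carbon C5 is doubly bonded to the nitrogen N1. C5 also carries one hydrogen and a methylene group bearing a tert-butyl group, and N1 carries a methyl group. The nitrogen N1 has no hydrogen in this drawing. Comparing the two sides of the arrow, H4 goes from C4 to C5, a passage from carbon to carbon, and H6 goes from O6 to N1, a passage from oxygen to nitrogen. Two bonds therefore break, H4-C4 and O6-H6, and two form, H4-C5 and H6-N1. C4-O6 rises to a double bond, which gives `C=O`, and C5-N1 drops to a single bond, which gives the secondary amine `C[NH:1][CH2:5]CC(C)(C)C`. The methyl group on N1 and the chain on C5 appear unchanged on both sides of the arrow.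

Two conventions apply from here on. By bond order is meant the Wiberg bond order in the IAO basis, by charge the IAO charge. What follows is electronic energy at B3LYP-D3(BJ)/def2-SVP in the gas phase wherever nothing else is named, with each barrier counted from the complex of the two partners.

The atoms to watch are the two travelling hydrogens. Take H4 and H6: at 2% of the stretch of the path in which the bonds change the electronic energy at B3LYP-D3(BJ)/def2-SVP in the gas phase is 15.9 kcal/mol above the complex of the two partners, with H4-C5 at 1.93 Å (bond order 0.05), H6-N1 at 1.59 Å (0.16), H4-C4 at 1.11 Å (0.90), O6-H6 at 0.99 Å (0.71).

Where does the transition state lie? The transition state comes at 45% of the stretch of the path in which the bonds change.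

How high does it stand? The calculation gives a barrier of 33.8 kcal/mol in electronic energy above the complex of the two partners at B3LYP-D3(BJ)/def2-SVP in the gas phase. Beside it stands a barrier of 39.5 kcal/mol in electronic energy above the complex of the two partners at ωB97M-V/def2-TZVP//B3LYP-D3(BJ)/def2-SVP in the gas phase.

How far have the bond changes come at the transition state? Judged by how far the bond changes have come at the transition state, 52% on average (under 40% early, over 60% late), the transition state is central; the per cent of the stretch says where it lies on the way, which is another measure. Along the path the bonds change in one stage.

Turn now to C5 and N1, the atoms that take up H4 and H6: at 94% of the stretch of the path in which the bonds change the electronic energy at B3LYP-D3(BJ)/def2-SVP in the gas phase is 15.7 kcal/mol above the complex of the two partners, with H4-C5 at 1.13 Å (bond order 0.85), H6-N1 at 1.02 Å (0.86), H4-C4 at 1.87 Å (0.08), O6-H6 at 1.83 Å (0.05). At 94% of that stretch the path is not yet at its end: the energy there lies 6.7 kcal/mol above the minimum at the product end of the path. The path as a whole has a 9.0 kcal/mol reaction energy in electronic energy between the minima at the two ends of the path at B3LYP-D3(BJ)/def2-SVP in the gas phase.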